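The bonds to be made in `Cl[C:6]#[N+:4][O-:7].[CH2:1]=[O:2]>>Cl[C:6]1=[N:4][O:7][CH2:1][O:2]1` are C6-O2 and O7-C1, and on the same drawing C6-N4 and O2-C1 each give up one bond of a multiple bond. The step drawn here, read from left to right, is a 1,3-dipolar cycloaddition of a nitrile oxide to a carbonyl group. Two molecules stand on the reactant side. The first, `[O-:7][N+:4]#[C:6]Cl`, is the nitrile oxide, with a triple bond C6-N4, a formal positive charge on N4 and a formal negative charge on O7. The second, `[CH2:1]=[O:2]`, is formaldehyde, whose double bond O2-C1 is the carbonyl group. One molecule stands on the product side: `Cl[C:6]1=[N:4][O:7][CH2:1][O:2]1`, a five-membered ring with three heteroatoms, two of them oxygen and one nitrogen. The new bond C6-O2 joins the carbon end of the nitrile oxide to the carbonyl oxygen. The new bond O7-C1 joins its oxygen end to the carbonyl carbon. C6-N4 is a double bond in the ring, and O2-C1 drops to a single bond. N4 and O7 carry no formal charge on the product side. At the reacting atoms, C6 bears a chlorine atom and C1 two hydrogen atoms. In this class two molecules become one; both reaction energies are taken between the separate, relaxed molecules of the two sides, the reactant side's energy being taken off the product side's; a single level serves throughout, B3LYP-D3(BJ)/def2-SVP in the gas phase, for geometries and harmonic frequencies too; ideal gases, 1 atm for each species, 298.15 K: so the free energies are defined; the entropy term is the step's change of entropy times minus the temperature, and entropy that is lost gives that term a plus sign. This step's reaction energy: -42.4 kcal/mol in electronic energy, -24.5 kcal/mol in free energy; the correction is +17.9 kcal/mol. The entropy term, taken alone, is +15.0 kcal/mol: joining two molecules into one turns translation and rotation into vibration; zero-point energy and thermal enthalpy account for the other +2.9 kcal/mol of the correction. Over all 30,148 computed steps in which two molecules become one, whatever their class, none larger than 28 non-hydrogen atoms, the median correction is +18.1 kcal/mol, four in five from +16.0 kcal/mol to +19.8 kcal/mol; for a step whose class is not counted, that gives the rule by the count of molecules: electronic reaction energy plus 18.1 kcal/mol, margin 2.1 kcal/mol. That count is mostly of cycloadditions, though, and a whole class of any kind can lie outside its margin, often at about 15 kcal/mol. +17.4 kcal/mol is the median correction of 75 counted steps of this one class; four in five of them lie from +16.2 kcal/mol to +18.4 kcal/mol; the step told here stands inside that range. The reaction energy in free energy of a further step of this class is estimated as its electronic reaction energy plus 17.4 kcal/mol, the margin being 1.2 kcal/mol, and at least four in five of the counted corrections lie that near the median; both margins are on the correction between the two kinds of energy, neither on the level's own error. On this step the rule by the count of molecules gives -24.3 kcal/mol against -24.5 kcal/mol computed: 0.2 kcal/mol apart, inside the count's margin of 2.1 kcal/mol. With the class known, -42.4 kcal/mol plus 17.4 kcal/mol comes to -25.0 kcal/mol, which leaves 0.5 kcal/mol to the computed -24.5 kcal/mol, inside the class's margin of 1.2 kcal/mol; here the rule by the count of molecules comes nearer. With the geometries unchanged, a better level, ωB97M-V/def2-TZVP, gives this step an electronic reaction energy of -50.9 kcal/mol.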